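`CO[C:2]1=[CH:6][CH:4]=[CH:8]C1.C[C:1]#[C:7]C#N`

One position varies in this series: the group on C2 of a cyclopentadiene ring. Five groups are tried there: methoxy, chloro, methyl, ethyl and cyano. One partner serves every member, the alkyne `C[C:1]#[C:7]C#N`, with a methyl group on C1 and a cyano group on C7. Drawn for the methoxy member, the reaction is `CO[C:2]1=[CH:6][CH:4]=[CH:8]C1.C[C:1]#[C:7]C#N>>CO[C@:2]12C[C@H:8]([CH:4]=[CH:6]1)[C:7](C#N)=[C:1]2C`.

Which bonds change? Two bonds form as drawn, and none breaks: C2-C1 is one new bond, C8-C7 the other. At the transition state the reacting atoms form a ring of six atoms: C2, C6, C4, C8, C7 and C1. In the drawn product, C2-C6 drops to a single bond. C4-C8 drops to a single bond as well. C6-C4 rises to a double bond. C1-C7 goes from a triple bond to a double bond. The methylene carbon of the five-membered ring stays bonded to C2 and C8, and in the product it is a one-carbon bridge between them.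

What differs between the members, and where does it sit? Only the group on C2 differs, and C2 is itself a reacting atom: it takes up the new bond to C1, the alkyne carbon that bears the methyl group. The other reacting end of the ring, C8, carries a hydrogen in all five reactants. In every product, C2 is bonded to the group, to C6, to C1 and to the methylene carbon.

How do the groups sort as drawn? The atom that joins each group to C2 gives three sets. In the methoxy member `COC1=CC=CC1` and the chloro member `ClC1=CC=CC1` that atom is something other than carbon: oxygen in the one, chlorine in the other. In the methyl member `CC1=CC=CC1` and the ethyl member `CCC1=CC=CC1` it is a saturated carbon. In the cyano member `N#CC1=CC=CC1` it is a carbon triply bonded to nitrogen, and this member carries a cyano group on each partner.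

How high is the climb for each set? Unless something else is named, barriers are counted from the separated molecules and given in electronic energy, in the gas phase, at ωB97M-V/def2-TZVP//B3LYP-D3(BJ)/def2-SVP. For the oxygen and chlorine set, the barrier in electronic energy above the separated molecules at ωB97M-V/def2-TZVP//B3LYP-D3(BJ)/def2-SVP in the gas phase for the methoxy member, 19.0 kcal/mol, and that for the chloro member, 18.4 kcal/mol, are about the same. Within the saturated carbon set, the barrier in electronic energy above the separated molecules at ωB97M-V/def2-TZVP//B3LYP-D3(BJ)/def2-SVP in the gas phase for the methyl member, 18.6 kcal/mol, and that for the ethyl member, 18.6 kcal/mol, are about the same. The cyano member has a barrier of 19.5 kcal/mol in electronic energy above the separated molecules at ωB97M-V/def2-TZVP//B3LYP-D3(BJ)/def2-SVP in the gas phase for the cyano member. Over all five groups, the calculation finds a range of 1.1 kcal/mol between the lowest and the highest value of the barrier in electronic energy above the separated molecules at ωB97M-V/def2-TZVP//B3LYP-D3(BJ)/def2-SVP in the gas phase in the series.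

Does the reaction energy differ from group to group as well? In rising order of the reaction energy in electronic energy between the separate, relaxed molecules of the two sides at ωB97M-V/def2-TZVP//B3LYP-D3(BJ)/def2-SVP in the gas phase: the chloro member, -38.7 kcal/mol, and the ethyl member, -37.8 kcal/mol, and the methyl member, -37.8 kcal/mol, about the same; the methoxy member, -35.3 kcal/mol; the cyano member, -34.2 kcal/mol.

The next question concerns the transition state itself. By bond order is meant the Wiberg bond order in the IAO basis, at B3LYP-D3(BJ)/def2-SVP. How far have the two new bonds come on average? The transition state is early in all five members. The two forming bonds have made 32% of their change in bond order on average at the transition state of the methoxy member, and the two forming bonds have made 32% of their change in bond order on average at the transition state of the chloro member. The two forming bonds have made 32% of their change in bond order on average at the transition state of the methyl member, and the two forming bonds have made 32% of their change in bond order on average at the transition state of the ethyl member. The two forming bonds have made 34% of their change in bond order on average at the transition state of the cyano member.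

How evenly do the two new bonds share the change? The oxygen and chlorine set shows a synchronicity of 0.97 at the transition state of the methoxy member and a synchronicity of 0.94 at the transition state of the chloro member. The saturated carbon set has a synchronicity of 0.91 at the transition state of the methyl member and a synchronicity of 0.91 at the transition state of the ethyl member. For the remaining group, the optimised structure gives a synchronicity of 0.99 at the transition state of the cyano member.

What does each bond show on its own? Starting with the methyl group on C2, C2-C1 has covered 34% of the way to its product bond order at the transition state of the methyl member, and C8-C7 has covered 29% of the way to its product bond order. With the ethyl group, C2-C1 has covered 35% of the way to its product bond order at the transition state of the ethyl member, and C8-C7 has covered 29% of the way to its product bond order. With the methoxy group, C2-C1 has covered 33% of the way to its product bond order at the transition state of the methoxy member, and C8-C7 has covered 31% of the way to its product bond order. At the transition state of the methoxy member, C2-C1 and C8-C7 are about equally far along. C2-C1 and C8-C7 are about equally far along at the transition state of the chloro member. At the transition state of the cyano member, C8-C7 and C2-C1 are about equally far along.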